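At the reactant end of the path lies one open-chain molecule, `C/[N:5]=[C:1](/[N:9]=[N+:2]=[N-:7])C1CCCC1`. Its carbon C1 carries three things: a cyclopentyl group, a double bond to N5 and a single bond to N9. N5 bears a methyl group. From N9 runs the azide chain, N9, N2 and N7, drawn with double bonds, a positive charge on N2 and a negative charge on N7.

The step as drawn, with its labels, is `C/[N:5]=[C:1](\C1CCCC1)[N:9]=[N+:2]=[N-:7]>>C[n:5]1[c:1](C2CCCC2)[n:9][n:2][n:7]1`. The step drawn here, read from left to right, is an azide-tetrazole ring closure.

The product, `C[n:5]1[n:7][n:2][n:9][c:1]1C1CCCC1`, holds a five-membered ring of one carbon and four nitrogens, with the cyclopentyl group on the carbon and the methyl group on a nitrogen. Between N5 and N7 the chain passes through C1, N9 and N2, so the new bond joins the two ends of that chain. As drawn, nothing breaks: one bond forms, N5-N7, and it closes the ring. By bond order is meant the Wiberg bond order in the IAO basis. Three other bonds change their order in the calculation: C1-N9 goes up, while N5-C1 and N2-N7 go down.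

That leaves the path itself open. In how many stages does it run? Where on it does the transition state lie, and how high is that point? Where does the new bond stand along the way?

The stages come first, since every later question is asked of this path. The path runs in one stage.

Now the position of the atoms, and with it the energy. What follows is electronic energy at B3LYP-D3(BJ)/def2-SVP in the gas phase wherever nothing else is named, with each barrier counted from the minimum at the reactant end of the path. The distance to watch is the one between the two chain ends, N5 and N7. On the climb toward the saddle point, at 25% of the stretch of the path in which the bonds change the electronic energy at B3LYP-D3(BJ)/def2-SVP in the gas phase is 12.9 kcal/mol above the minimum at the reactant end of the path, with N5-N7 at 2.27 Å (bond order 0.25).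

Where, then, is the saddle point itself? The transition state lies at 33% of the stretch of the path in which the bonds change, and judged by how far the bond changes have come, the transition state is early.

How high does it stand? The calculation gives a 13.2 kcal/mol barrier in electronic energy above the minimum at the reactant end of the path at B3LYP-D3(BJ)/def2-SVP in the gas phase. Beside it stands a 13.8 kcal/mol barrier in electronic energy above the minimum at the reactant end of the path at ωB97M-V/def2-TZVP//B3LYP-D3(BJ)/def2-SVP in the gas phase.

Back to the new bond. Which place on the path marks the middle of its change? N5-N7 is half changed at 58% of the stretch of the path in which the bonds change.

Then the look goes to the closed ring, and to the distance between the same two nitrogens within it. There, at 96% of the stretch of the path in which the bonds change the electronic energy at B3LYP-D3(BJ)/def2-SVP in the gas phase is 10.1 kcal/mol below the minimum at the reactant end of the path, with N5-N7 at 1.45 Å (bond order 1.10). The point at 96% of that stretch is not the path's end: its energy stands 7.2 kcal/mol above the minimum at the product end of the path. The step as a whole comes with a reaction energy in electronic energy between the minima at the two ends of the path at B3LYP-D3(BJ)/def2-SVP in the gas phase that comes to -17.3 kcal/mol.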